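Bonds to make and break in `CN(C)C(=O)[C:4](=[CH2:8])[CH2:1][S@@:3](C)=[O:2]>>CN(C)C(=O)[C:4]([CH2:8][O:2][S:3]C)=[CH2:1]`: C8-O2 has to form and C1-S3 has to break. As drawn, from left to right, this step is a [2,3]-sigmatropic rearrangement of an allylic sulfoxide or selenoxide (the Mislow-Evans type).

Start with the reactant and get the atoms straight. C4 is the hub: it carries the carbonyl carbon of a dimethylamide group, the methylene C8 through a double bond, and the methylene C1 through a single bond. C1 is joined to S3. S3 is the sulfoxide sulfur, with O2 double-bonded to it, a methyl group as its other carbon substituent, and a stereo mark in the drawing. So the allyl part runs C8, C4, C1, with sulfur on the C1 end and C8 as the free end. No formal charges are drawn, and neither molecule contains a ring as drawn.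

Three further bonds change alongside the two named at the start: C4-C1 rises to a double bond, C8-C4 drops to a single bond, and S3-O2 drops to a single bond. The dimethylamide group stays on C4 and the methyl group stays on S3; neither group takes part in a bond change. At the saddle point the reacting atoms form a ring of five atoms: C8, C4, C1, S3 and O2.

New in the product is an open chain, a sulfenate ester: C8 now bears O2, and S3 bears just O2 and the methyl group, with no stereo mark drawn. C1 is now a terminal methylene on C4.

Counted from the reactant at its lowest located minimum: electronic energies, gas phase, geometries from B3LYP-D3(BJ)/def2-SVP throughout. This step's barrier reads 25.4 kcal/mol at M06-2X/def2-TZVP and 26.6 kcal/mol at ωB97M-V/def2-TZVP, a move by +1.2 kcal/mol. For that change the class's median is +0.4 kcal/mol over 99 steps computed alike; eight of ten lie between -0.2 kcal/mol and +1.0 kcal/mol; this step lies over the upper end of that span. A small median move, +0.4 kcal/mol: what counts on a next step of this class computed alike is the allowance, 0.6 kcal/mol around the barrier at M06-2X/def2-TZVP with the median added: it held in eight of ten or more of these steps. For this step the sum is 25.8 kcal/mol and the barrier at ωB97M-V/def2-TZVP 26.6 kcal/mol: 0.8 kcal/mol apart, outside the allowance; taken as it is, the barrier at M06-2X/def2-TZVP misses that at ωB97M-V/def2-TZVP by 1.2 kcal/mol; this step is itself among the 99 steps counted.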